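`CCC[C:9](=[C:1]=[O:8])[C:7](C)=[O:10].C1C[C:4](=[O:6])C1>>CCC[C:9]1=[C:7](C)[O:10][C:4]2(CCC2)[O:6][C:1]1=[O:8]`

`C[C:7](=[O:10])[C:9](c1ncco1)=[C:1]=[O:8].C1C[C:4](=[O:6])C1>>C[C:7]1=[C:9](c2ncco2)[C:1](=[O:8])[O:6][C:4]2(CCC2)[O:10]1`

As drawn, from left to right, either reaction is a [4+2] cycloaddition of an alpha-oxoketene with a carbonyl compound to a 1,3-dioxin-4-one.

The ketone is the same in the propyl member and the oxazol-2-yl member: cyclobutanone, a four-membered carbon ring bearing one carbonyl group. Its carbonyl carbon is C4, double-bonded to O6. The other molecule is a ketene in both reactions, with C9 double-bonded to C1 and C1 double-bonded to O8. C9 also carries an acetyl group, whose carbon C7 bears a methyl group and is double-bonded to O10.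

Both reactions make the same two new bonds: O10-C4 and C1-O6. No bond breaks, and no atom leaves. The double bonds shift in the same step: C7-C9 rises to a double bond, while O10-C7, C9-C1 and C4-O6 each drop to a single bond.

One group is changed, and it sits on C9. The propyl member has a straight chain of three carbons there. The oxazol-2-yl member has a five-membered aromatic ring, joined through the carbon between its ring oxygen and ring nitrogen. C9 makes no new bond itself, but it stands next to C1, which gains the new bond to O6.

Each product has a new six-membered ring with two ring oxygens, an ester carbonyl and a carbon-carbon double bond. C4 is shared by this ring and the cyclobutane ring, and it carries both O6 and O10. The propyl or oxazol-2-yl group stays on C9, now part of the ring's double bond.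

Each structure is the one optimised at B3LYP-D3(BJ)/def2-SVP, whatever the level of its energy; which barrier is the lower is said only for gaps over 1.0 kcal/mol; for either member a barrier is the height above the separated molecules; the barriers are given in electronic energy, in the gas phase. At M06-2X/def2-TZVP, the propyl member has a barrier of 8.0 kcal/mol and the oxazol-2-yl member one of 4.8 kcal/mol; the gap is 3.2 kcal/mol, and the lower barrier is the oxazol-2-yl member's. At ωB97M-V/def2-TZVP the calculation gives 6.3 kcal/mol for the propyl member and 3.8 kcal/mol for the oxazol-2-yl member: the two lie 2.5 kcal/mol apart, and the oxazol-2-yl member has the lower barrier. With the change of level the propyl member's barrier moves by -1.7 kcal/mol and the oxazol-2-yl member's by -1.0 kcal/mol; the gap between the two, counted as the oxazol-2-yl member's barrier less the propyl member's, changes from -3.2 kcal/mol to -2.5 kcal/mol, by 0.7 kcal/mol. Among 628 counted pairs that 377 reactions of the class form, the median size of a barrier's move is 1.3 kcal/mol, that of a gap's move 0.3 kcal/mol; 0.6 kcal/mol or less is the move of eight gaps in ten; of the 302 pairs whose gap is called at M06-2X/def2-TZVP, the order at ωB97M-V/def2-TZVP is the same in 245, the reverse in none and too close to call in 57; this pair is one of those counted. For a further pair of this class, what the gap is at M06-2X/def2-TZVP serves as the estimate at ωB97M-V/def2-TZVP, and eight of ten stay within 0.6 kcal/mol of that; against a gap's 0.3 kcal/mol, a barrier's own median move is 1.3 kcal/mol: twice as much or more; the 0.6 kcal/mol comes from the spread of the gaps' moves and says nothing of the error of either level. This pair's own move of the gap, 0.7 kcal/mol, lies beyond the 0.6 kcal/mol that covers eight cases of ten; the pair's order holds: the oxazol-2-yl member has the lower barrier at M06-2X/def2-TZVP and at ωB97M-V/def2-TZVP.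

How often such an estimate holds was counted on some computed cases of the class; for further cases it may hold less often.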